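`CCC(=O)[C@:2]1(CC)[CH2:8][C:6](=O)[O:1]1`

An ethyl group and a ketone carbonyl group sit on C2, and the ketone carbon carries a second ethyl group. C2 also bears O1 and C8, so it has no hydrogen. Next to it, C8 is a methylene carbon with two hydrogens, and C6 carries a doubly bonded oxygen. You can read all of that from the reaction as drawn: `CCC(=O)[C@:2]1(CC)[CH2:8][C:6](=O)[O:1]1>>CCC(=O)[C:2](CC)=[CH2:8].O=[C:6]=[O:1]`. The step drawn here, read from left to right, is a loss of carbon dioxide from a beta-lactone ([2+2] cycloreversion to an alkene).

So what is the reactant? It is one molecule built on a four-membered ring. Walk round that ring and you meet C2, C8, C6 and O1, and then C2 again. Where is the ester? C6 is a carbonyl carbon bonded to the ring oxygen O1, so the ring holds a cyclic ester, and C8 links that ester carbon to C2. C2 is the one stereocentre of the reactant, with four different groups on it: the ethyl group, the ketone carbonyl group, O1 and C8.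

Which bonds change? Two bonds break: C8-C6 and C2-O1. They share no atom, so the ring comes apart into two molecules, one holding C2 and C8, the other holding C6 and O1. The two remaining ring bonds stay in place and change their order: C8-C2 rises to a double bond, and O1-C6 rises to a double bond. The ketone carbonyl group and both ethyl groups take part in none of these changes.

What is new on the right? One product is an alkene with a terminal methylene carbon, C8, doubly bonded to C2, and C2 now bears the ethyl group and the ketone carbonyl group, with no oxygen directly on it. The other product is carbon dioxide, in which C6 bears two doubly bonded oxygens, O1 among them.

Counted from the reactant at its lowest located minimum; in this class one molecule passes through the saddle point; all at B3LYP-D3(BJ)/def2-SVP, geometries and harmonic frequencies too, as an ideal gas at 298.15 K and 1 atm. A Gibbs free energy of activation adds to the electronic barrier the changes in zero-point energy, thermal enthalpy and, times minus the temperature, entropy. The barrier goes from 34.7 kcal/mol in electronic energy to 32.1 kcal/mol in free energy: by -2.6 kcal/mol. By itself the entropy term is -0.6 kcal/mol: on one molecule's way to the saddle point, translation and nearly all rotation stay as they were. 170 reactions of the class are counted: their median correction is -2.9 kcal/mol, and four of five run from -3.4 kcal/mol to -2.3 kcal/mol; here it lies inside that range. What to try on a further reaction of the class: take off 2.9 kcal/mol, allow a margin of 0.6 kcal/mol; at least four cases in five stayed inside that. For this reaction the median correction gives 31.8 kcal/mol, the computed barrier 32.1 kcal/mol: a gap of 0.3 kcal/mol, inside the margin.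

How often such an estimate holds was counted on some computed cases of the class; for further cases it may hold less often.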